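Student: What actually goes on when these three partners meet?

Tutor: At the saddle point, is the acyl carbon bonded to the alcohol oxygen, to the ring nitrogen, or to both? Let us work toward that from the drawing: `c1cc(S(=O)(N(c2ccc([C@H](c3n(ccc3)CCOC)[OH:2])cc2)C)=O)ccc1.C(C)(C)[C:7](=O)[n+:8]1ccc(cc1)N1CCCC1.C([O-:5])(C(C)C)=O>>c1cc([C@@H]([O:2][C:7](=O)C(C)C)c2cccn2CCOC)ccc1N(S(=O)(=O)c1ccccc1)C.CC(C)C(=O)[OH:5].C1CCCN1c1cc[n:8]cc1`

The change drawn is an acyl transfer from an acyl pyridinium ion to an alcohol, with a carboxylate taking the proton.

Read the labels in the substrate. O2 is the hydroxyl oxygen and carries H2, and its carbon also bears a hydrogen, a pyrrole ring and a benzene ring. In the isobutyryl pyrrolidinopyridinium, C7 is the carbonyl carbon; it carries an isopropyl group and is bonded to N8, the ring nitrogen with the formal positive charge. The pyrrolidine ring stands on the ring carbon para to N8. In the isobutyrate, O5 is a carboxylate oxygen with the formal negative charge.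

Now compare the two sides of the arrow. O2-C7 forms and C7-N8 breaks. O2-H2 breaks and H2-O5 forms. In the products the substrate has become an ester, the isobutyrate has become isobutyric acid, and the pyridine ring is neutral, with N8 no longer bonded to C7.

How close do O2 and C7 come at the saddle point? And where does H2 stand between O2 and O5?

The bond orders are Wiberg's, from GFN2-xTB. The transition state shows 1.98 Å for O2-C7 and 1.19 Å for H2-O5 and 1.52 Å for C7-N8 and 1.22 Å for O2-H2. In the reactants there is a C7-N8 distance of 1.47 Å at the reactant end and an O2-H2 distance of 0.99 Å at the path's start. In the products the calculation yields O2-C7 measuring 1.36 Å at the product end of the path and an H2-O5 distance of 0.98 Å at the product end.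

What bonding does each moving atom have at the saddle point? Around C7 there is a bond order of 0.31 for O2-C7 at the saddle point and a bond order of 0.83 for C7-N8. Around H2 the computed structure has a bond order of 0.37 for O2-H2 and a bond order of 0.45 for H2-O5.

How high is this saddle point, and where does the step finish?

Behind both geometries and energies stands OrbMol v2, a neural network potential. The potential aims to copy ωB97M-V/def2-TZVPD. Electronic energies were corrected by a small network taught on similar steps at the potential's target DFT level. The zero is the minimum at the start of the path, with gas-phase electronic energy; at the reactant end the molecules form one complex. The climb comes out as a 6.6 kcal/mol barrier. The step as a whole has a -14.9 kcal/mol reaction energy between the minima at either end, where the products stay together as one complex. The start is one located arrangement of the partners, in one conformer, which need not be the lowest. Electronic energies include no zero-point energy, while a hydrogen moves in this step. At the end of this path the pyridine has left the carbon; a shallow tetrahedral adduct on the way is not ruled out at the reference level.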